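`COC(=O)C[c:9]1[n:4][n:8][cH:5][n:6][n:11]1.C[C:1]#[CH:3]>>COC(=O)C[C@:9]12[N:4]=[N:8][C@H:5]([N:6]=[N:11]1)[CH:3]=[C:1]2C`

`COC(=O)C[c:9]1[n:4][n:8][cH:5][n:6][n:11]1.[CH:1]#[CH:3]>>COC(=O)C[C@@:9]12[N:4]=[N:8][C@@H:5]([N:6]=[N:11]1)[CH:3]=[CH:1]2`

As drawn, from left to right, either reaction is a Diels-Alder reaction of an azine with an alkyne. The single change between the two structures is the group on C1 of the alkyne: a methyl group in the methyl member, whose alkyne is propyne, and a hydrogen atom in the hydrogen member, whose alkyne is ethyne. C3 bears a hydrogen atom in both. The other partner is common to both members: a tetrazine, a six-membered ring of four nitrogen atoms and two carbon atoms, with a methyl ester side chain attached to one ring carbon through a methylene group. Going round the ring, the atoms are C9, N4, N8, C5, N6 and N11; the side chain stands on C9 and a hydrogen atom on C5. In both reactions two new bonds form, C9-C1 and C5-C3, and no bond breaks. C1-C3 drops from a triple to a double bond. C9-N4, C9-N11, N6-C5 and N8-C5 each drop to a single bond, and N4-N8 and N11-N6 each rise to a double bond. The changed group sits directly on C1, an atom of a new bond, with C9 as the new neighbour of C1. Each product is bicyclic: C9 and C5 are its bridgeheads, linked by three two-atom bridges, N4-N8, N11-N6 and C1-C3, each a double bond.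

The geometries come from B3LYP-D3(BJ)/def2-SVP for both kinds of energy, the harmonic frequencies from the same level; either member's barrier starts from the separated molecules; the numbers compared are barriers at B3LYP-D3(BJ)/def2-SVP in the gas phase; at 1.0 kcal/mol or less a gap counts as too close to call; the zero-point-corrected energy is the electronic energy plus the zero-point energy of the harmonic vibrations. In electronic energy the barrier is 13.1 kcal/mol for the methyl member and 11.1 kcal/mol for the hydrogen member, a gap of 2.0 kcal/mol with the hydrogen member as the lower. In the zero-point-corrected energy, the methyl member has a barrier of 14.8 kcal/mol and the hydrogen member one of 12.7 kcal/mol: the hydrogen member has the lower barrier, by 2.1 kcal/mol. Going from electronic energy to the zero-point-corrected energy, the barrier of the methyl member moves by +1.7 kcal/mol, that of the hydrogen member by +1.6 kcal/mol; taken as the hydrogen member's barrier less the methyl member's, the gap is -2.0 kcal/mol in electronic energy and -2.1 kcal/mol in the zero-point-corrected energy, a move of 0.1 kcal/mol. Among 50 counted pairs that 50 reactions of the class form, a gap moves by 0.1 kcal/mol in the median where a barrier moves by 1.2 kcal/mol (sizes alone), and by 0.3 kcal/mol or less in eight pairs of ten; among the 22 pairs with a called gap in electronic energy the order is the same in the zero-point-corrected energy for 22, the other way round for none and too close to call for none; this pair is one of those counted. Where a further pair of the class comes in, the gap in the zero-point-corrected energy is usually found within 0.3 kcal/mol of the gap in electronic energy; a barrier by itself moves by 1.2 kcal/mol in the median, at least twice as far as a gap (0.1 kcal/mol); these numbers leave aside how near the harmonic treatment comes to the truth. For this pair the gap's move is 0.1 kcal/mol: within the 0.3 kcal/mol that covers eight cases of ten; the hydrogen member has the lower barrier in electronic energy and in the zero-point-corrected energy alike: the order holds.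

How often such an estimate holds was counted on some computed cases of the class; for further cases it may hold less often.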